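We have on the board a hydrazone-type chain: a carboxylic acid group on a methylene carbon, that carbon on an amine nitrogen, then a second nitrogen doubly bonded to a carbon that carries a hydroxyl group.

`O=[C:7](O)[CH2:8][NH:3]/[N:5]=[CH:2]/O>>O=[C:7](O)[C@H:2](O)/[N:5]=[NH+:3]/[CH2-:8]`

As drawn, the carboxyl group leaves the methylene carbon and lands on the hydroxyl-bearing carbon: C8-C7 breaks and C7-C2 forms.

In the order reactant end of the path, transition state, product end, the bonds that change, besides N3-N5, which goes from single to double as drawn, have these Wiberg orders (IAO basis, at B3LYP-D3(BJ)/def2-SVP): C7-C2 0.00, 0.40, 0.90; C8-C7 0.94, 0.26, 0.01; C8-N3 1.02, 1.47, 1.53 (drawn single on both sides, but gaining partial double-bond character in the calculation); C2-N5 1.80, 1.38, 1.02.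

Both of these bonds end at the carboxyl carbon, and the calculation finds that of the bonds that form or break, C8-C7, which breaks, has come furthest at the transition state, 74% of its change in bond order, and C7-C2, which forms, least, 44%.

Atom by atom, the IAO charge, at B3LYP-D3(BJ)/def2-SVP, in e at the reactant end of the path, the transition state, the product end: C8 -0.18, -0.16, -0.28; C7 0.51, 0.32, 0.50; C2 0.19, 0.20, 0.16; N5 -0.26, -0.36, -0.39; N3 -0.26, -0.04, 0.03.

C7 is the carbon of the acid group, the atom that travels from the methylene carbon to the carbon beside the hydroxyl group; of the three places it is at the transition state that C7 is most negative: by 0.19 e against the reactant end of the path, by 0.18 e against the product end.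

N3 is the nitrogen that bears a hydrogen; it sits between the methylene carbon C8 and the other nitrogen, and in the drawn product it carries the formal positive charge. In the computed charges, on the way to the transition state N3 has become more positive by 0.22 e: the largest such shift among the labelled atoms.

Summed without regard to sign, the charge on the labelled atoms is smaller at the transition state than at either end of the path.

The Wiberg orders of an atom's own changing bonds, summed at the reactant end of the path, then at the transition state, then at the product end: C7 (C7-C2 and C8-C7): 0.94, 0.66, 0.91, with its lowest value at the transition state.

Where a labelled atom with two or more changing bonds is more negative at the transition state than at either end of the path, the sum of these bonds' orders is lowest at the transition state, by 0.10 or more against both ends, in 95 of every 100 such atoms in the steps computed for this set as this one was, neither lowest nor highest by that much in 5, and highest in 0; C7 belongs to the 95 with the lowest sum at the transition state.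

For the migration of the carboxyl group along this chain, we write beside the arrow what the calculation gives, a barrier of 78.4 kcal/mol in electronic energy above the minimum at the reactant end of the path at ωB97M-V/def2-TZVP//B3LYP-D3(BJ)/def2-SVP in the gas phase.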